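`C[N:9]=[N+:8]=[N-:5].COB(OC)[C:7]#[CH:3]`

What is the barrier for this azide adding to this alkyne, and how far does it differ from one calculation to the next?

At the saddle point the reacting atoms form a ring of five, N9, N8, N5, C7 and C3, and the reaction as drawn tells us where each of them comes from: `C[N:9]=[N+:8]=[N-:5].COB(OC)[C:7]#[CH:3]>>COB(OC)[c:7]1[n:5][n:8][n:9](C)[cH:3]1`. Take the two molecules one at a time. The azide `C[N:9]=[N+:8]=[N-:5]` is a chain of three nitrogens. N9 carries the methyl group, N8 in the middle carries the formal positive charge, and N5 at the end of the chain carries the formal negative charge. N9-N8 and N8-N5 are both drawn as double bonds. The alkyne `[CH:3]#[C:7]B(OC)OC` has its triple bond between C7 and C3. C7 carries the boron atom with its two methoxy groups, and C3 carries a hydrogen.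

Now read the product `COB(OC)[c:7]1[cH:3][n:9](C)[n:8][n:5]1`. Its ring has five atoms, three nitrogens and two carbons, and it is a triazole. Walk round it: N9, N8, N5, C7, C3, and back to N9. C3, the carbon with the hydrogen, is now bonded to N9, the nitrogen with the methyl group. C7, the carbon with the boron, is now bonded to N5. So two bonds form, N9-C3 and N5-C7, both in the same step. N9-N8, N8-N5 and C3-C7 remain bonds in the product, and the formal charges on N8 and N5 are gone as drawn. The methyl group on N9 and the boron group on C7 keep their bonds. What does it take to reach that saddle point?

Energies are electronic, at B3LYP-D3(BJ)/def2-SVP; the barrier is counted from the complex of the two partners; each number in a solvent rests on single points at the gas-phase geometries and is set against the gas phase; 0.5 kcal/mol or less counts as about the same. The calculation gives the step a barrier of 18.2 kcal/mol in the gas phase. With the conductor-like model, acetonitrile lowers the barrier by 0.9 kcal/mol; toluene lowers it by 0.4 kcal/mol: the second counts as about the same as in the gas phase. With SMD, acetonitrile lowers the barrier by 1.6 kcal/mol; toluene lowers it by 1.3 kcal/mol. For toluene SMD leaves the barrier 0.9 kcal/mol below the conductor-like model's, the larger of the two gaps between the models. The charges are IAO charges. The labelled atoms are the three nitrogens N9, N8 and N5 of the azide and the two alkyne carbons C7 and C3; at them N9-C3 and N5-C7 form, and the order of N9-N8, N8-N5 and C3-C7 comes down. The labelled atoms bear 0.28 e less charge, whatever its sign, at the transition state than at the reactant end of the path. In every 100 steps computed alike whose labelled atoms bear over 0.10 e less charge, signs aside, at the transition state, acetonitrile in the conductor-like model lowers the barrier in 31, raises it in 32 and leaves it about the same in 37: this step belongs to the 31 with the lower barrier; in SMD acetonitrile lowers this step's barrier.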